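A: The bonds that change, as drawn in `c12c(N3[C@@H](c4c([c:5]c(c(c4C3=O)C)OC)OC[CH:6]=[CH2:1])CC1)ccc(c2)OC>>COc1ccc2N3[C@@H](c4c5OC[CH:6][CH2:1][c:5]5c(c(C)c4C3=O)OC)CCc2c1`: C1-C5 forms, and C1-C6 becomes single. No bond breaks.

B: Which alkene carbon does C5 bond to, and what sits around the reacting atoms?

A: C5 bonds to C1, the terminal methylene of the allyl group. C5 is the ring carbon drawn as the radical centre, and its neighbours in the aromatic ring carry the methoxy group and the allyl oxygen. C6 carries the methylene attached to that oxygen, and in the product C6 is drawn as the radical centre.

B: So what kind of step is this?

A: In kind, the step is a six-membered ring closure by an aryl radical onto an allyl group.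

B: How long are the two bonds at the transition state?

A: The computed structure has C1-C5 measuring 2.27 Å at the saddle point and a C1-C6 distance of 1.35 Å at the saddle.

B: And what does the alkene look like in the reactant?

A: The double bond shows C1-C6 measuring 1.32 Å at the reactant end.

B: What about the new ring in the product?

A: The ring shows C1-C6 of length 1.48 Å at the product end and a C1-C5 distance of 1.51 Å at the product end of the path.

B: What is the barrier?

A: For the energies, gas-phase free energy (1 atm, 298 K, low modes treated after Grimme) is meant, counted from the starting minimum. Structures and energies were taken from OrbMol v2, a neural network potential. The calculation puts the step at a barrier of 9.1 kcal/mol. The path began from one initial conformer.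

B: And the balance of the whole step?

A: The step comes out with a -35.1 kcal/mol reaction energy, between the two end minima. The potential imitates ωB97M-V in def2-TZVPD.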